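The ring in which the bonds change holds five reacting atoms, and the step as drawn is `CC(=O)/[CH:9]=[N+:5](/C)[O-:7].N#CC[C:1]#[CH:8]>>CC(=O)[C@@H:9]1[N:5](C)[O:7][CH:8]=[C:1]1CC#N`. The step drawn here, read from left to right, is a 1,3-dipolar cycloaddition of a nitrone to an alkyne. Three of the ring atoms, C9, N5 and O7, come from the nitrone; C1 and C8 come from the alkyne. Two bonds form, C9-C1 and O7-C8, and the ring of the product closes through them. C9-N5 drops to a single bond. C1-C8, a triple bond in the alkyne, is drawn as a double bond in the product. At the transition state the non-reacting carbonyl group on C9 is s-trans.

What has to be known before anyone quotes a barrier for this saddle point? From which zero is it counted, at which level, in which medium? And does the value survive a change in any of these? The convention comes first: barriers are counted from the separated molecules; unless something else is named they are given in electronic energy, in the gas phase, at ωB97M-V/def2-TZVP//B3LYP-D3(BJ)/def2-SVP. The calculation finds a barrier of 9.1 kcal/mol at ωB97M-V/def2-TZVP//B3LYP-D3(BJ)/def2-SVP in the gas phase, in electronic energy, above the separated molecules.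

Yet the two partners can also form a complex, and that minimum at the reactant end of the path is a starting point of its own. What does the count become there? The step carries a barrier of 18.7 kcal/mol at ωB97M-V/def2-TZVP//B3LYP-D3(BJ)/def2-SVP in the gas phase, in electronic energy, above the complex of the two partners. How far apart do the two zeros lie at the level of the geometry? Counted from the complex of the two partners the barrier in electronic energy at B3LYP-D3(BJ)/def2-SVP in the gas phase is 11.8 kcal/mol higher than counted from the separated molecules. One caution: in a basis of this size each partner borrows the other's basis functions once the two are close, which lowers the complex and the transition state by a few kcal/mol against the separated molecules (basis-set superposition).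

Now keep the structures and change only the method. What becomes of the number? Level after level on the same structures (the saddle point and the minima on both sides, from B3LYP-D3(BJ)/def2-SVP), the barrier in electronic energy above the separated molecules in the gas phase reads 5.1 kcal/mol at B3LYP-D3(BJ)/def2-SVP, 6.0 kcal/mol at M06-2X/6-31G(d), 10.4 kcal/mol at M06-2X/def2-TZVP, 10.4 kcal/mol at ωB97X-D/6-311+G(d,p) and 9.1 kcal/mol at ωB97M-V/def2-TZVP. Each of these can be held against the geometry's own level. Taking the comparisons one at a time, set against B3LYP-D3(BJ)/def2-SVP, M06-2X/6-31G(d)//B3LYP-D3(BJ)/def2-SVP moves the barrier, counted from the separated molecules, by 0.9 kcal/mol, which counts as about the same, both in electronic energy in the gas phase. Next, set against B3LYP-D3(BJ)/def2-SVP, M06-2X/def2-TZVP//B3LYP-D3(BJ)/def2-SVP raises the barrier, counted from the separated molecules, by 5.3 kcal/mol, both in electronic energy in the gas phase. Then, set against B3LYP-D3(BJ)/def2-SVP, ωB97X-D/6-311+G(d,p)//B3LYP-D3(BJ)/def2-SVP raises the barrier, counted from the separated molecules, by 5.3 kcal/mol, both in electronic energy in the gas phase.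

What remains is the medium. What happens to the count once a continuum model replaces the empty surroundings? Two models of acetonitrile come first. At B3LYP-D3(BJ)/def2-SVP, in electronic energy, a conductor-like polarizable continuum model of acetonitrile in place of the gas phase raises the barrier, counted from the separated molecules, by 5.6 kcal/mol. At B3LYP-D3(BJ)/def2-SVP, in electronic energy, the SMD (solvation model based on density) continuum model of acetonitrile in place of the gas phase raises the barrier, counted from the separated molecules, by 5.6 kcal/mol. Two models of toluene answer the same question. At B3LYP-D3(BJ)/def2-SVP, in electronic energy, a conductor-like polarizable continuum model of toluene in place of the gas phase raises the barrier, counted from the separated molecules, by 3.0 kcal/mol. At B3LYP-D3(BJ)/def2-SVP, in electronic energy, the SMD (solvation model based on density) continuum model of toluene in place of the gas phase raises the barrier, counted from the separated molecules, by 3.3 kcal/mol.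

Where does the step lead? The path has a -38.7 kcal/mol reaction energy at B3LYP-D3(BJ)/def2-SVP in the gas phase, in electronic energy, between the minima at the two ends of the path. The path has a -43.1 kcal/mol reaction energy at ωB97M-V/def2-TZVP//B3LYP-D3(BJ)/def2-SVP in the gas phase, in electronic energy, between the minima at the two ends of the path.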